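`C=[C:4]([OH:2])[O:9][CH:6]=O`

Let us put the ring on the board: at the saddle point of this step the reacting atoms form a ring of four atoms, C4, O2, C6 and O9. We walk round it on the drawn reactant, `C=[C:4]([OH:2])[O:9][CH:6]=O`. C4 carries a methylene group through a double bond, and it also carries the hydroxyl oxygen O2 and the oxygen O9. O9 is joined in turn to the formyl carbon C6. The products on the right of the board are `C=C=O` and `O=CO`.

We read the two ends against each other. C6-O2 forms. C6-O9 breaks, and C4-O2 breaks in the same step. C4-O9 rises to a double bond. So O2 passes from C4 to C6, and O9 parts from C6 and stays on C4.

The saddle point and the minima on both sides of it come from optimisation at B3LYP-D3(BJ)/def2-SVP, and every other level we write down is a single point on those structures. Two questions now stand open on the board. How high does the saddle point lie above the reactant end of the path? And how far does that number differ from level to level?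

We fix our convention here: the level is B3LYP-D3(BJ)/def2-SVP in the gas phase and the energies are given in electronic energy, unless something else is named; a barrier is counted from the minimum at the reactant end of the path. For the step as we have drawn it, the calculation gives a barrier in electronic energy above the minimum at the reactant end of the path at B3LYP-D3(BJ)/def2-SVP in the gas phase that comes to 51.7 kcal/mol. Beside it we note a reaction energy of 3.2 kcal/mol in electronic energy between the minima at the two ends of the path at B3LYP-D3(BJ)/def2-SVP in the gas phase.

Two names remain on our list, and each gets a column of its own. In the second column we write a barrier in electronic energy above the minimum at the reactant end of the path at M06-2X/def2-TZVP//B3LYP-D3(BJ)/def2-SVP in the gas phase that comes to 52.3 kcal/mol. Beneath it goes a reaction energy of 2.9 kcal/mol in electronic energy between the minima at the two ends of the path at M06-2X/def2-TZVP//B3LYP-D3(BJ)/def2-SVP in the gas phase. We draw the line between this column and the one we started from: set against B3LYP-D3(BJ)/def2-SVP, M06-2X/def2-TZVP//B3LYP-D3(BJ)/def2-SVP moves the barrier, counted from the minimum at the reactant end of the path, by 0.6 kcal/mol, which counts as about the same, both in electronic energy in the gas phase.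

Now the third column, on the same structures. Its top entry is a barrier in electronic energy above the minimum at the reactant end of the path at ωB97M-V/def2-TZVP//B3LYP-D3(BJ)/def2-SVP in the gas phase that comes to 49.2 kcal/mol. Under it we put a reaction energy of 1.2 kcal/mol in electronic energy between the minima at the two ends of the path at ωB97M-V/def2-TZVP//B3LYP-D3(BJ)/def2-SVP in the gas phase. One line remains to draw, back to the column we started from: set against B3LYP-D3(BJ)/def2-SVP, ωB97M-V/def2-TZVP//B3LYP-D3(BJ)/def2-SVP lowers the barrier, counted from the minimum at the reactant end of the path, by 2.5 kcal/mol, both in electronic energy in the gas phase.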